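I begin with what the forecaster had. It saw the structures, the bonds that change, the level, the medium and the question. It saw no number of the calculation. I read the drawing the same way. Here is the step: `C=C/C=C/[c:9]1o[cH:8][cH:6][cH:4]1.c1coc(C[CH:1]=[O:7])n1>>C=C/C=C/[C@:9]12O[C@H:8]([CH:6]=[CH:4]1)[O:7][C@H:1]2Cc1ncco1`. As drawn, from left to right, this step is a hetero-Diels-Alder reaction of a diene with a heterodienophile. Partner A is `C=C/C=C/[c:9]1[cH:4][cH:6][cH:8]o1`, which bears C4, C6, C8 and C9, and partner B is `[O:7]=[CH:1]Cc1ncco1`, which bears C1 and O7.

I go through the atoms. Partner A has a five-membered ring with one oxygen. C9 and C8 flank that oxygen. C9 carries the open chain with its two double bonds. Partner B has an aldehyde, with C1 as its carbon and O7 as its oxygen. A methylene group links C1 to an oxazole ring. Two bonds form: C9-C1 and C8-O7. C1-O7 drops to a single bond. C4-C6 rises to a double bond. C9-C4 and C6-C8 each drop to a single bond. The ring oxygen stays on both C9 and C8.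

Now the forecaster's line, one step at a time. The forecaster thought the ring of partner A would be a reluctant diene. It expected the loss of ring stabilisation to cost energy. It judged the aldehyde a feeble dienophile. It reasoned that neither partner carried a strong activating group. It assumed that joining two molecules would add a further free-energy penalty. The forecaster thought the open chain on C9 would give some help. It inferred a barrier from those points.

On to the lengths. The forecaster reasoned that C1 would be the electrophilic site. It expected C9 to be the nucleophilic partner. It guessed a length for C9-C1 and a length for C8-O7 from those roles. The forecaster judged the transition state to be central because the diene would have lost much of its ring stabilisation with one new bond still open.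

That closes the forecast. I turn to the calculation, and the barrier comes first. Energies are given in free energy (harmonic, 1 atm) at ωB97M-V/def2-TZVP//B3LYP-D3(BJ)/def2-SVP in the gas phase and a barrier is counted from the separated molecules, unless something else is named. The path computed for this step runs through the exo saddle point. The barrier in free energy (harmonic, 1 atm) above the separated molecules in the gas phase, always with the saddle point and the minima on both sides as optimised at B3LYP-D3(BJ)/def2-SVP, comes to 39.6 kcal/mol at B3LYP-D3(BJ)/def2-SVP, 38.3 kcal/mol at M06-2X/6-311+G(d,p), 36.5 kcal/mol at M06-2X/6-31G(d), 38.3 kcal/mol at PBE0-D3(BJ)/def2-TZVP and 38.8 kcal/mol at ωB97M-V/def2-TZVP. The blind forecast of 32.0 kcal/mol for the barrier in free energy (harmonic, 1 atm) above the separated molecules at ωB97M-V/def2-TZVP//B3LYP-D3(BJ)/def2-SVP in the gas phase proved 6.8 kcal/mol too low.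

The medium deserves a look next. At B3LYP-D3(BJ)/def2-SVP, in electronic energy, the SMD (solvation model based on density) continuum model of toluene in place of the gas phase raises the barrier, counted from the separated molecules, by 1.6 kcal/mol. At B3LYP-D3(BJ)/def2-SVP, in electronic energy, the SMD (solvation model based on density) continuum model of acetonitrile in place of the gas phase raises the barrier, counted from the separated molecules, by 2.5 kcal/mol.

What does the saddle point cost each partner? The electronic distortion energy of partner B at B3LYP-D3(BJ)/def2-SVP in the gas phase, 20.2 kcal/mol, is smaller than that of partner A, 32.7 kcal/mol. Against that stands an electronic interaction energy of -29.1 kcal/mol between the two distorted partners at the transition state at B3LYP-D3(BJ)/def2-SVP in the gas phase. The step as a whole carries an 18.9 kcal/mol reaction energy between the separate, relaxed molecules of the two sides, in free energy (harmonic, 1 atm) at ωB97M-V/def2-TZVP//B3LYP-D3(BJ)/def2-SVP in the gas phase.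

Now I take the two new bonds one at a time. The optimised saddle point has a C9-C1 distance of 1.97 Å at the transition state. The forecast of 2.08 Å for C9-C1 proved 0.11 Å too long, which counts as a hit. The carbon-oxygen contact comes next, with a C8-O7 distance of 1.86 Å. The forecast of 2.38 Å for C8-O7 proved 0.52 Å too long. At the end of the path I find a C9-C1 distance of 1.59 Å at the product end of the path and a C8-O7 distance of 1.44 Å.

How far have the bonds come at the saddle point? Bond orders are Wiberg bond orders in the IAO basis and charges are IAO charges, at B3LYP-D3(BJ)/def2-SVP. The new pair shows a bond order of 0.53 for C9-C1 at the transition state and a bond order of 0.47 for C8-O7. In the ring of partner A I read a bond order of 1.66 for C4-C6, a bond order of 1.15 for C9-C4 and a bond order of 1.18 for C6-C8. The carbonyl of partner B stands at a bond order of 1.31 for C1-O7. C9-C1 has made 58% of its change in bond order, and C8-O7 has made 51% of its change in bond order. The two forming bonds have made 55% of their change in bond order on average. The path has a single stage, and along the path C9-C1 and C8-O7 change together. The blind forecast that the transition state would be central holds: the saddle point is central.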